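`FC(F)[CH2:1][OH:5].C[C:7](C)=[N:4]c1ccccc1F`

I start with what is drawn. C1 carries a hydroxyl group, a difluoromethyl group and H1. The hydroxyl oxygen is O5, and it holds H5. C7 carries two methyl groups and a double bond to N4. N4 carries an aryl ring with one fluorine beside the point of attachment.

I write the step out: `FC(F)[CH2:1][OH:5].C[C:7](C)=[N:4]c1ccccc1F>>FC(F)[CH:1]=[O:5].C[CH:7](C)[NH:4]c1ccccc1F`.

The step drawn here, read from left to right, is an uncatalysed transfer of two hydrogens from an alcohol to an imine.

Now I read the changes. H1-C1 breaks and H1-C7 forms. O5-H5 breaks and H5-N4 forms. C1-O5 rises to a double bond, and C7-N4 drops to a single bond.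

How hard should this be? The forecaster reasoned that the difluoromethyl group would make H1 a reluctant hydride. The forecaster thought that the two methyl groups would make C7 a weaker electrophile. It reasoned that the aryl group would lower the basicity of N4 and stabilize the imine. The forecaster pictured proton and hydride moving together through a polarized ring. It judged that the poor donor would raise the barrier somewhat.

And the energy of the whole step? The forecaster expected a downhill reaction. It reasoned that imines would hold more reducible energy than carbonyls. It thought that the difluoromethyl group and the aryl group would both trim the driving force.

I need energies now. Energies are given in electronic energy at ωB97M-V/def2-TZVP//B3LYP-D3(BJ)/def2-SVP in the gas phase and a barrier is counted from the separated molecules, unless something else is named. The calculation finds a barrier of 28.5 kcal/mol at ωB97M-V/def2-TZVP//B3LYP-D3(BJ)/def2-SVP in the gas phase, in electronic energy, above the separated molecules. The blind forecast of 41.0 kcal/mol for the barrier in electronic energy above the separated molecules at ωB97M-V/def2-TZVP//B3LYP-D3(BJ)/def2-SVP in the gas phase proved 12.5 kcal/mol too high.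

Where does that count begin? The separated molecules are one start. The complex of the two partners is the other. That second start gives a barrier of 38.4 kcal/mol at ωB97M-V/def2-TZVP//B3LYP-D3(BJ)/def2-SVP in the gas phase, in electronic energy, above the complex of the two partners. I want the gap between the two starts at the geometry's own level. Counted from the complex of the two partners the barrier in electronic energy at B3LYP-D3(BJ)/def2-SVP in the gas phase is 15.0 kcal/mol higher than counted from the separated molecules. The depth of the complex is no sharp number here: in a double-zeta basis close partners borrow each other's basis functions, and that lowers both the complex and the transition state by a few kcal/mol against the separated molecules.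

Now I keep the structures and change the method. One set of structures, the saddle point and the minima on both sides as optimised at B3LYP-D3(BJ)/def2-SVP, gives a barrier in electronic energy above the separated molecules in the gas phase of 16.0 kcal/mol at B3LYP-D3(BJ)/def2-SVP, 26.2 kcal/mol at B3LYP/6-31G(d), 17.9 kcal/mol at B3LYP-D3(BJ)/6-31G(d), 29.8 kcal/mol at M06-2X/def2-TZVP and 28.5 kcal/mol at ωB97M-V/def2-TZVP. I take the shifts one at a time. Going from B3LYP-D3(BJ)/def2-SVP to B3LYP/6-31G(d)//B3LYP-D3(BJ)/def2-SVP, in electronic energy in the gas phase, raises the barrier, counted from the separated molecules, by 10.2 kcal/mol. The next comparison keeps the same reference. Going from B3LYP-D3(BJ)/def2-SVP to B3LYP-D3(BJ)/6-31G(d)//B3LYP-D3(BJ)/def2-SVP, in electronic energy in the gas phase, raises the barrier, counted from the separated molecules, by 1.9 kcal/mol. Then a different functional. Going from B3LYP-D3(BJ)/def2-SVP to M06-2X/def2-TZVP//B3LYP-D3(BJ)/def2-SVP, in electronic energy in the gas phase, raises the barrier, counted from the separated molecules, by 13.8 kcal/mol.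

Last comes the surrounding medium. Going from the gas phase to a conductor-like polarizable continuum model of acetonitrile at B3LYP-D3(BJ)/def2-SVP, in electronic energy, raises the barrier, counted from the separated molecules, by 2.1 kcal/mol, and going from the gas phase to the SMD (solvation model based on density) continuum model of acetonitrile at B3LYP-D3(BJ)/def2-SVP, in electronic energy, raises the barrier, counted from the separated molecules, by 2.3 kcal/mol. Now the second medium. Going from the gas phase to a conductor-like polarizable continuum model of toluene at B3LYP-D3(BJ)/def2-SVP, in electronic energy, raises the barrier, counted from the separated molecules, by 1.2 kcal/mol, and going from the gas phase to the SMD (solvation model based on density) continuum model of toluene at B3LYP-D3(BJ)/def2-SVP, in electronic energy, raises the barrier, counted from the separated molecules, by 1.4 kcal/mol.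

Where does the step lead? The path closes with a 14.8 kcal/mol reaction energy at ωB97M-V/def2-TZVP//B3LYP-D3(BJ)/def2-SVP in the gas phase, in electronic energy, between the minima at the two ends of the path. The same two ends also carry a 15.0 kcal/mol reaction energy at B3LYP-D3(BJ)/def2-SVP in the gas phase, in electronic energy, between the minima at the two ends of the path. The calculation reports a 3.1 kcal/mol reaction energy at ωB97M-V/def2-TZVP//B3LYP-D3(BJ)/def2-SVP in the gas phase, in electronic energy, between the separate, relaxed molecules of the two sides. The blind forecast of -6.0 kcal/mol for the reaction energy in electronic energy between the separate, relaxed molecules of the two sides at ωB97M-V/def2-TZVP//B3LYP-D3(BJ)/def2-SVP in the gas phase proved 9.1 kcal/mol too low.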